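`FC(C1N2NC[C:2]([C:7](=[O:3])[NH:4][c:6]3cc(C)on3)=[C:8]2[N:1]=C(c2cccs2)C=1)(F)F`

Take the rings first. A pyrimidine ring and a partly saturated pyrazole ring are fused, sharing C8 and a bridgehead nitrogen. On the pyrimidine side, the carbon beside the bridgehead nitrogen carries a trifluoromethyl group, and the carbon bonded to the ring nitrogen N1 carries a thiophene through the carbon beside its sulfur. On the pyrazole side, C2 is double-bonded to C8, and a methylene group and a nitrogen bearing hydrogen complete the ring. From C2 hangs the amide carbonyl C7, and the amide nitrogen N4 joins, through C6, an isoxazole ring with a methyl group on the carbon beside its oxygen. Here is the whole molecule: `FC(C1N2NC[C:2]([C:7](=[O:3])[NH:4][c:6]3cc(C)on3)=[C:8]2[N:1]=C(c2cccs2)C=1)(F)F`.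

The neural network potential OrbMol v2 supplied energies and coordinates. The moving part is the bond C7-N4, with O3 and C2 on its carbon end and H4 and C6 on its nitrogen end. What happens here is a turn around the bond from carbon to nitrogen in an N-aryl amide. Start and end carry the same bonds, and the drawing gives the same picture for both.

The drawing leaves the shape open. Which group faces O3 at each end of the turn? Does N4 stay flat on the way over? How far does H4 travel from N1? Does the amide stay in line with the fused rings? How high does the barrier lie?

C6 and H4 trade places: C6 is on the side of O3 before the turn, H4 after the turn. Before the turn the torsion O3-C7-N4-H4 is about 180°, at the saddle point 111°, after the turn about 5°. The torsion angle O3-C7-N4-C6 is about 0° before the turn, -114° at the transition state and about -145° after the turn. At the transition state both groups on N4 lean away from O3, one on each face of the carbonyl plane.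

Now the bond itself and the atoms around N4. C7-N4 passes from 1.38 Å before the turn to 1.45 Å at the saddle and to 1.40 Å after the turn. The sum of the three bond angles at N4 is 360° before the turn, about 345° in the transition state and 355° after the turn. The contact H4···N1 comes to 2.8 Å at the transition state, against 2.1 Å before the turn and 4.1 Å after the turn.

On the carbon end, the link to the fused rings comes next. Before the turn C7-C2 is 1.46 Å, at the transition state 1.44 Å, after the turn 1.44 Å. The departure from flat about C7-C2 is about 0° before the turn, about 5° at the saddle point and about 25° after the turn.

The potential approximates ωB97M-V/def2-TZVPD. The energies belong to that same path.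

Barriers start from the starting form, as gas-phase electronic energy, unless said otherwise. The turn costs a 9.4 kcal/mol barrier in electronic energy. The path started from one starting conformer. The thermal correction gives 9.5 kcal/mol as the free energy of activation at 298 K (low modes treated after Grimme). The end lies at 0.4 kcal/mol in electronic energy against the start, which counts as level. In free energy at 298 K, end minus start is 0.7 kcal/mol.

Only one of the two ways over the top was computed.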